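`FC(F)(F)c1ccc([S@H+:6][SiH2-:9])cc1>>FC(F)(F)c1ccc([S:6][SiH3:9])cc1`

`CC(C)(C)c1ccc([S@H+:6][SiH2-:9])cc1>>CC(C)(C)c1ccc([S:6][SiH3:9])cc1`

One class holds both reactions shown: taken from left to right as drawn, either one is a shift of a hydrogen from sulfur to silicon in the Lewis adduct of a silylene with a single thiol molecule, the second half of the insertion into the S-H bond, computed in the gas phase.

The single change between the two structures is one group on the benzene ring: the trifluoromethyl member carries a carbon with three fluorines there, and the tert-butyl member carries a carbon with three methyl groups. On the left-hand side of each reaction stands the adduct. Its sulfur, S6, is bonded to a ring carbon, to the silicon Si9 and to the hydrogen H6, and it bears a formal positive charge. Si9 bears a formal negative charge and two other hydrogens. On the right-hand side stands a neutral molecule: S6 has only its bonds to the ring and to Si9, and Si9 carries three hydrogens. In both reactions the right-hand side has one bond that the left-hand side lacks, the new bond Si9-H6, and the bond S6-H6 is lost. The changed group sits on the ring carbon opposite the one that bears S6, and it stays there on both sides of each reaction. That places it neither on S6, Si9 or H6 nor next to any of them: it is further off, across the ring.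

A reaction energy is, for both members, the difference between the reactant and the product, each at its lowest located minimum, left-hand side subtracted from right-hand side; neither the kind of energy nor the level changes: each number is an electronic reaction energy at B3LYP-D3(BJ)/def2-SVP; a difference of 1.0 kcal/mol or less is too close to call; above that, the lower reaction energy is the more negative or less positive one; in the solvent model no structure is relaxed again: reactants and products stand as optimised in the gas phase.

In the gas phase the reaction energy of the trifluoromethyl member is -47.5 kcal/mol and that of the tert-butyl member -46.2 kcal/mol: a difference of 1.3 kcal/mol, and the trifluoromethyl member lies lower.

In a conductor-like polarizable continuum model of acetonitrile the trifluoromethyl member shows a reaction energy of -42.7 kcal/mol, the tert-butyl member one of -42.1 kcal/mol: too close to call, the difference being 0.6 kcal/mol.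

The difference, the tert-butyl member's reaction energy less the trifluoromethyl member's, is what a formal exchange would cost or give: the tert-butyl member's reaction forwards together with the trifluoromethyl member's backwards.

The step from the gas phase to the conductor-like model of acetonitrile changes the reaction energy of the trifluoromethyl member by +4.8 kcal/mol and that of the tert-butyl member by +4.1 kcal/mol; the difference reads +1.3 kcal/mol in the gas phase and +0.6 kcal/mol in the conductor-like model of acetonitrile and so changes by 0.7 kcal/mol.

For 123 counted pairs from 117 reactions of the class, the median shift of a reaction energy is 4.3 kcal/mol in size, the median change of a difference 0.5 kcal/mol; eight in ten differences change by 0.9 kcal/mol or less; of 60 pairs with a lower member in the gas phase, that member is still the lower in the conductor-like model of acetonitrile in 38, the other one in none, and the call is too close in 22; this pair was itself counted for the class.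

For a pair of the class that was not counted, the difference in the gas phase is kept as the estimate in the conductor-like model of acetonitrile, with 0.9 kcal/mol either way covering eight cases out of ten; in 38 of the 60 ranked pairs the lower member stays the same; one reaction energy alone shifts by 4.3 kcal/mol in the median, at least double the 0.5 kcal/mol of a difference; the 0.9 kcal/mol reflects how the differences scatter, not how accurate the continuum model is.

In this pair the difference changes by 0.7 kcal/mol, within the rule's 0.9 kcal/mol; in the gas phase the lower reaction energy belongs to the trifluoromethyl member; in the conductor-like model of acetonitrile the call is too close.

How often such an estimate holds was counted on some computed cases of the class; for further cases it may hold less often.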